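What does it cost to go from the left side of this arrow to the right, and does anything stop on the way? The step as drawn: `Clc1ncc[c:3](=[O:8])[nH:2]1.[OH2:7]>>Clc1ncc[c:3]([OH:8])[n:2]1.[OH2:7]`. The step drawn here, read from left to right, is a tautomerisation by a 1,3-proton shift over one relay molecule. Partner A is `[O:8]=[c:3]1ccnc(Cl)[nH:2]1`, which bears N2, C3, H2 and O8, and partner B is `[OH2:7]`, which bears O7 and H7.

The ring has six atoms. Chlorine sits on the carbon between N2 and the other ring nitrogen, and C3, next to N2, carries O8. Two bonds form, H2-O7 and O8-H7, and two break, H2-N2 and O7-H7, while C3-O8 drops to a single bond. Does a resting point separate the passage of H2 from the passage of H7? The path has a single stage.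

What, then, does the saddle point look like, and from what lengths did it start? The reactant end holds H2-N2 at 1.04 Å at the reactant end of the path and O7-H7 at 0.98 Å. The transition state then shows lengths of 1.12 Å for H2-O7 and 1.45 Å for O8-H7 and 1.43 Å for H2-N2 and 1.07 Å for O7-H7 at the transition state.

A second measure is wanted for how far each bond has come. By bond order is meant the Wiberg bond order in the IAO basis, by charge the IAO charge, at B3LYP-D3(BJ)/ma-def2-SVP (with p functions on hydrogen). On that scale, H2-O7 has made 61% of its change in bond order at the transition state, and H2-N2 has made 60% of its change in bond order. The bonds to H7 need their own check: O8-H7 has made 30% of its change in bond order, and O7-H7 has made 31% of its change in bond order. Do those two bonds move as a pair along the whole path? Along the path O8-H7 and O7-H7 change together. Which transfer has come further at the saddle point, that of H2 or that of H7? H2-N2 is further along than O7-H7 at the transition state, and H2-O7 is further along than O8-H7 at the transition state. Where does the saddle point lie between the two ends? The transition state is central, and the four forming and breaking bonds have made 46% of their change in bond order on average at the transition state. Has charge left the oxygen of partner B by this point? The calculation has O7 with a charge of -0.74 e at the reactant end of the path and then O7 with a charge of -0.58 e at the transition state.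

Only now the price. Unless something else is named, barriers are counted from the separated molecules and given in free energy (low modes after Grimme, 1 M), in a conductor-like polarizable continuum model of water, at ωB97M-V/def2-TZVP//B3LYP-D3(BJ)/ma-def2-SVP (with p functions on hydrogen); the geometries were optimised in that medium too. How firm is that price from one level to the next? Level after level on the same structures (the saddle point and the minima on both sides, from B3LYP-D3(BJ)/ma-def2-SVP (with p functions on hydrogen)), the barrier in free energy (low modes after Grimme, 1 M) above the separated molecules in a conductor-like polarizable continuum model of water reads 14.0 kcal/mol at B3LYP-D3(BJ)/ma-def2-SVP (with p functions on hydrogen), 15.2 kcal/mol at B3LYP-D3(BJ)/def2-TZVP, 14.3 kcal/mol at M06-2X/def2-TZVP, 17.3 kcal/mol at ωB97X-D/def2-TZVP and 15.5 kcal/mol at ωB97M-V/def2-TZVP.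

Where does the step end? The calculation closes it with a reaction energy of 1.3 kcal/mol at ωB97M-V/def2-TZVP//B3LYP-D3(BJ)/ma-def2-SVP (with p functions on hydrogen) in a conductor-like polarizable continuum model of water, in free energy (low modes after Grimme, 1 M), between the separate, relaxed molecules of the two sides.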